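`CC(C)[C:3]1=[CH:9][C@H:4](C)[C:2](=[O:7])[CH2:8]1`

Look at what hangs on the ring before anything else. The starting ketone is a five-membered ring. Its carbonyl carbon is C2, double bonded to O7, and it has two ring neighbours. On one side stands C4, which bears a methyl group and one hydrogen. On the other side stands C8, a plain methylene with nothing on it. C8 is joined to C3, which bears the isopropyl group and the ring double bond to C9, and C9 closes the ring back to C4. So the methyl group sits right on a carbon bonded to C2, while the isopropyl group sits one atom away from C2, next to C8.

Written out, the step is `CC(C)[C:3]1=[CH:9][C@H:4](C)[C:2](=[O:7])[CH2:8]1>>CC(C)[C:3](/[CH:9]=[CH:4]/C)=[CH2:8].[C-:2]#[O+:7]`. The step drawn here, read from left to right, is a cheletropic loss of carbon monoxide from a cyclic ketone to a diene.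

What has to change can be read straight from the two sides. C4-C2 breaks, and C8-C2 breaks. C4-C9 rises to a double bond, C3-C8 rises to a double bond, and C9-C3 drops to a single bond. C2-O7 goes from a double bond to the triple bond of carbon monoxide. The open chain on the right still carries the methyl group and the isopropyl group.

From the structures one would expect both bonds from C2 to the ring to break in a single event. The forecaster reasoned that the shift of the double bonds would go along with the cleavage continuously, and that no intermediate would appear between the two ends. It concluded that the path would run in one stage through one transition state. The forecaster argued that the two breaking bonds would differ. The forecaster reasoned that radical or cationic character would be better stabilised at the methyl-bearing C4 than at the unsubstituted C8. C4-C2 should therefore lengthen ahead of C8-C2, and C8-C2 should catch up later. The forecaster judged that the step would be costly because two strong carbon-carbon bonds would have to stretch before any gain from the diene and the carbon-oxygen triple bond could be felt. The forecaster concluded that the transition state would be central with both bonds stretched. It guessed a figure for the barrier as well.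

Now for the path itself, and two conventions for reading it. Energies are given in electronic energy at B3LYP-D3(BJ)/def2-SVP in the gas phase, unless something else is named, and a barrier is counted from the minimum at the reactant end of the path. By bond order is meant the Wiberg bond order in the IAO basis, by charge the IAO charge.

In the calculation the pair to watch is the two bonds from C2 into the ring. At 3% of the stretch of the path in which the bonds change the electronic energy at B3LYP-D3(BJ)/def2-SVP in the gas phase is 20.6 kcal/mol above the minimum at the reactant end of the path, with C4-C2 at 1.64 Å (bond order 0.88), C8-C2 at 1.57 Å (0.92).

Where does the top of the climb lie? The transition state lies at 51% of the stretch of the path in which the bonds change. And how far apart are the atoms at that top? Here the same pair of bonds is worth reading again. At 51% of the stretch of the path in which the bonds change the electronic energy at B3LYP-D3(BJ)/def2-SVP in the gas phase is 52.7 kcal/mol above the minimum at the reactant end of the path, with C4-C2 at 2.13 Å (bond order 0.40), C8-C2 at 2.08 Å (0.43). The blind forecast that the transition state would be central holds: judged by how far the bond changes have come, the transition state is central.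

How high is that top? The height comes out as a barrier in electronic energy above the minimum at the reactant end of the path at B3LYP-D3(BJ)/def2-SVP in the gas phase that comes to 52.7 kcal/mol. Next comes a second figure for the same climb, a barrier in electronic energy above the minimum at the reactant end of the path at ωB97M-V/def2-TZVP//B3LYP-D3(BJ)/def2-SVP in the gas phase that comes to 55.6 kcal/mol. The blind forecast of 47.0 kcal/mol for the barrier in electronic energy above the minimum at the reactant end of the path at B3LYP-D3(BJ)/def2-SVP in the gas phase came out 5.7 kcal/mol too low.

A chemist drawing arrows wants to know one more thing: do the two bonds to the carbonyl carbon break one at a time? At the transition state, C4-C2 and C8-C2 are about equally far along. C4-C2 reaches half of its change at 46% of the stretch of the path in which the bonds change. C8-C2 reaches half of its change at 48% of that stretch. As for the sequence, the blind forecast that C4-C2 would change before C8-C2 along the path stays open: the calculation does not settle it. Over the whole path, the forecast that the path would run in one stage holds: the path runs in one stage.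

Past the top, the same two bonds are the things to read one last time, now with the carbon monoxide unit leaving the ring carbons.

At 97% of the stretch of the path in which the bonds change the electronic energy at B3LYP-D3(BJ)/def2-SVP in the gas phase is 35.9 kcal/mol above the minimum at the reactant end of the path, with C4-C2 at 2.62 Å (bond order 0.06), C8-C2 at 2.68 Å (0.06). At 97% of that stretch the path is not yet at its end: the energy there lies 7.6 kcal/mol above the minimum at the product end of the path. The step carries a 28.3 kcal/mol reaction energy in electronic energy between the minima at the two ends of the path at B3LYP-D3(BJ)/def2-SVP in the gas phase.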